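Bonds to make and break in `N/[CH:1]=[C:8](\O)[CH:5]=O>>N[C@H:1]1[C:5](=O)[C@H:8]1O`: C5-C1 and C8-H5 form, C5-H5 breaks, and C8-C1 drops to a single bond. The bonds that change in this step: a carbon-carbon bond forms, a carbon-hydrogen bond forms, a carbon-hydrogen bond breaks and a carbon-carbon double bond becomes a single bond; the members of its class, steps that start from one molecule, drawn from a public data set and recomputed here, share this pattern. Of a structure only the changing bonds, and which of them have an atom in common, decide on membership; 9 non-hydrogen atoms is the largest member's size.

Now the molecule itself, which is one open chain of three carbons with C8 in the middle. C1 is one end: it bears the amino group and a hydrogen of its own, and it is double-bonded to C8. C8 bears a hydroxyl group, which makes the C1 and C8 pair an enol, and the amino and hydroxyl groups are drawn on the same side of that double bond. C5 is the other end, an aldehyde carbon, joined to C8 by a single bond and bearing its carbonyl oxygen and H5. H5 has to pass from C5 to the neighbouring C8, and the two chain ends, C5 and C1, have to join up. At the saddle point the reacting atoms form a ring of four atoms. What is new in the product is a cyclopropanone ring of three carbons, C1, C5 and C8, with C5 as its ketone carbon. C1 there bears the amino group and its hydrogen, C8 bears the hydroxyl group and the former H5, and both are drawn as stereocentres.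

Electronic energies in the gas phase, barriers from the minimum at the reactant end of the path; both levels on geometries from B3LYP-D3(BJ)/def2-SVP. The barrier of this step: 97.0 kcal/mol at B3LYP/def2-SVP; 97.3 kcal/mol at B3LYP-D3(BJ)/def2-SVP; the move, +0.3 kcal/mol. Eight of ten of the 53 steps of its class computed alike show a move between -0.6 kcal/mol and +0.7 kcal/mol, with a median of +0.1 kcal/mol: this step lies inside that span. The class's median move is small, +0.1 kcal/mol, so it is the allowance that counts; for a next step computed alike expect the barrier at B3LYP-D3(BJ)/def2-SVP within 0.7 kcal/mol of its barrier at B3LYP/def2-SVP plus the class's median: the sum lay that near in eight of ten or more of the steps counted. Taken as it is, this step's barrier at B3LYP/def2-SVP misses the one at B3LYP-D3(BJ)/def2-SVP by 0.3 kcal/mol; with the median added it reads 97.1 kcal/mol and misses by 0.2 kcal/mol: within the allowance. This step is itself among the 53 steps counted.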